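I read this one the way I read any scheme on the board, starting at the reactant end of the path, where every bond is still as drawn on the left: `Fc1c(F)c(F)c([N:9]=[N+:8]=[N-:6])c(F)c1F.COC(=O)[CH:5]=[CH2:2]>>COC(=O)[C@H:5]1[N:6]=[N:8][N:9](c2c(F)c(F)c(F)c(F)c2F)[CH2:2]1`. The azide carries a pentafluorophenyl ring on N9, and its chain of nitrogens runs N9, N8, N6, with N6 at the free end. The alkene has C5, the carbon bearing the methyl ester group, joined to C2, a methylene end.

The step drawn here, read from left to right, is a 1,3-dipolar cycloaddition of an azide to an alkene.

Matching up the labels tells me what has to happen. Two bonds form, N9-C2 and N6-C5, and these tie the chain of nitrogens to the two alkene carbons. The product as drawn has a five-membered ring, with the aryl group on N9 and the ester group on C5. N9-N8 drops to a single bond, and C2-C5 drops to a single bond. The drawing alone leaves two things open: how high the climb to that ring is, and where on the path its top stands. For those I need numbers, and two conventions come with them.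

The level is B3LYP-D3(BJ)/def2-SVP in the gas phase, the energies are given in electronic energy and a barrier is counted from the complex of the two partners, unless something else is named. Also, by bond order is meant the Wiberg bond order in the IAO basis, by charge the IAO charge.

Where does the transition state lie? The transition state lies at 47% of the stretch of the path in which the bonds change. And how far have the new bonds got by then, going by bond order? Early or late is judged here by the bond orders: on average the two forming bonds have come 36% of their way at the transition state (early under 40%, late over 60%), which makes it early; the place on the way, in per cent of the stretch, is a second measure. The path has a single stage. At the transition state the reacting atoms form a ring of five atoms, and the carbonyl group on C5 is s-cis, with its oxygen on the same side of its bond to C5 as the double bond C2-C5.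

What do N9-C2 and N6-C5 look like at the top of the climb? 47% of the way along the stretch of the path in which the bonds change, the electronic energy at B3LYP-D3(BJ)/def2-SVP in the gas phase lies 19.1 kcal/mol above the complex of the two partners; N9-C2 measures 2.07 Å (bond order 0.37), N6-C5 measures 2.20 Å (0.33).

How high is that climb for a chemist weighing up this step? The calculation gives a 19.1 kcal/mol barrier in electronic energy above the complex of the two partners at B3LYP-D3(BJ)/def2-SVP in the gas phase. Beside it stands a 21.8 kcal/mol barrier in electronic energy above the complex of the two partners at ωB97M-V/def2-TZVP//B3LYP-D3(BJ)/def2-SVP in the gas phase.

Now the same atoms on the product side of the top, N9 with C2 and N6 with C5: 96% of the way along the stretch of the path in which the bonds change, the electronic energy at B3LYP-D3(BJ)/def2-SVP in the gas phase lies 7.3 kcal/mol below the complex of the two partners; N9-C2 measures 1.56 Å (bond order 0.90), N6-C5 measures 1.64 Å (0.88).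

The point at 96% of that stretch is not the path's end: its energy stands 7.3 kcal/mol above the minimum at the product end of the path. Across the step as a whole, the calculation has a -14.6 kcal/mol reaction energy in electronic energy between the minima at the two ends of the path at B3LYP-D3(BJ)/def2-SVP in the gas phase.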